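Notes to self on what "the barrier" means for this cycloaddition, `N#C[C:3]#[N+:1][O-:7].O=C1C=CC(=O)[CH:2]=[C:6]1F>>N#C[C:3]1=[N:1][O:7][C@H:2]2C(=O)C=CC(=O)[C@@:6]12F`.

Start from the drawings. In `N#C[C:3]#[N+:1][O-:7]` the carbon C3 carries a cyano group and is triply bonded to N1, which bears a formal positive charge; O7 on N1 bears the negative one. In `O=C1C=CC(=O)[CH:2]=[C:6]1F` the reacting double bond C6-C2 belongs to a six-membered ring with two carbonyl groups. C6 carries the fluorine and sits next to one carbonyl carbon; C2 carries a hydrogen and sits next to the other carbonyl carbon. Two bonds form: C3-C6 forms and O7-C2 forms. C3-N1 drops to a double bond and C6-C2 drops to a single bond. At the transition state the reacting atoms form a ring of five atoms.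

How high is the saddle point, and in which kind of energy, and counted from where? Convention before anything else: unless something else is named, an energy here is an electronic energy at ωB97M-V/def2-TZVP on geometries from B3LYP-D3(BJ)/def2-SVP in the gas phase, and a barrier is counted from the separated molecules.

With that convention the calculation gives a barrier of 17.2 kcal/mol in electronic energy above the separated molecules at ωB97M-V/def2-TZVP//B3LYP-D3(BJ)/def2-SVP in the gas phase.

Now the kinds of energy, one after another. With the vibrational ground level included, going from electronic energy to electronic energy with zero-point energy at B3LYP-D3(BJ)/def2-SVP in the gas phase moves the barrier, counted from the separated molecules, by 0.2 kcal/mol, which counts as about the same. The enthalpy of activation is the enthalpy of the transition state minus that of the starting point, meaning the electronic energy plus zero-point and thermal terms. For this step going from electronic energy to enthalpy at B3LYP-D3(BJ)/def2-SVP in the gas phase moves the barrier, counted from the separated molecules, by 0.6 kcal/mol, which counts as about the same. What does the free energy do? Here going from electronic energy to free energy (harmonic, 1 atm) at B3LYP-D3(BJ)/def2-SVP in the gas phase raises the barrier, counted from the separated molecules, by 11.1 kcal/mol. With the other handling of the low modes the same saddle point has a barrier of 28.9 kcal/mol in free energy (low modes after Grimme, 1 atm) above the separated molecules at ωB97M-V/def2-TZVP//B3LYP-D3(BJ)/def2-SVP in the gas phase. Changing the standard state as well, I get a barrier of 27.0 kcal/mol in free energy (low modes after Grimme, 1 M) above the separated molecules at ωB97M-V/def2-TZVP//B3LYP-D3(BJ)/def2-SVP in the gas phase.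

Next question: from where do I count? There is a second starting point to try. Counted that way the step shows a barrier of 20.2 kcal/mol in electronic energy above the complex of the two partners at ωB97M-V/def2-TZVP//B3LYP-D3(BJ)/def2-SVP in the gas phase. In free energy from that zero the result is a barrier of 21.2 kcal/mol in free energy (low modes after Grimme, 1 atm) above the complex of the two partners at ωB97M-V/def2-TZVP//B3LYP-D3(BJ)/def2-SVP in the gas phase. How far apart do the two zeros lie at the level of the geometries? There, counted from the complex of the two partners the barrier in electronic energy at B3LYP-D3(BJ)/def2-SVP in the gas phase is 4.8 kcal/mol higher than counted from the separated molecules. The depth of the complex is no sharp number here: in a double-zeta basis close partners borrow each other's basis functions, and that lowers both the complex and the transition state by a few kcal/mol against the separated molecules.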